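The bonds to be made and broken stand in `C[C:6](CC1OCCO1)([CH3:7])[N+:8](=[O:1])[O-:4]>>C[C:6](CC1OCCO1)=[CH2:7].[N:8](=[O:1])[OH:4]`: H7-O4 forms, H7-C7 breaks and C6-N8 breaks. In the same step C7-C6 rises to a double bond. C6 carries two methyl carbons, one of them C7, along with the nitrogen N8 and a methylene group that leads to a five-membered ring with two oxygens. H7 starts on C7 and ends on O4, and N8 leaves with both of its oxygens, O1 and O4.

As drawn, from left to right, this step is a five-centre loss of nitrous acid from a nitroalkane.

How high is the saddle point that joins these two ends? Here the level is ωB97M-V/def2-TZVP//B3LYP-D3(BJ)/def2-SVP in the gas phase, energies are told in electronic energy and a barrier is measured from the reactant at its lowest located minimum, save where something else is named. The calculation places the saddle point at a 46.3 kcal/mol barrier above the reactant at its lowest located minimum, in electronic energy at ωB97M-V/def2-TZVP//B3LYP-D3(BJ)/def2-SVP in the gas phase.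

Where does that height stand once zero-point energy enters? The step then shows a 41.1 kcal/mol barrier above the reactant at its lowest located minimum, in electronic energy with zero-point energy at ωB97M-V/def2-TZVP//B3LYP-D3(BJ)/def2-SVP in the gas phase. The same exchange can also be told as a shift, on the level used for the geometries. The barrier, counted from the reactant at its lowest located minimum, falls by 5.2 kcal/mol when electronic energy with zero-point energy takes the place of electronic energy at B3LYP-D3(BJ)/def2-SVP in the gas phase.

What does enthalpy give for this saddle point? The answer is a 41.4 kcal/mol barrier above the reactant at its lowest located minimum, in enthalpy at ωB97M-V/def2-TZVP//B3LYP-D3(BJ)/def2-SVP in the gas phase.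

And free energy? The computed value is a 40.6 kcal/mol barrier above the reactant at its lowest located minimum, in free energy (harmonic, 1 atm) at ωB97M-V/def2-TZVP//B3LYP-D3(BJ)/def2-SVP in the gas phase.

How does the treatment of low modes enter that figure? The step comes out with a 40.7 kcal/mol barrier above the reactant at its lowest located minimum, in free energy (low modes after Grimme, 1 atm) at ωB97M-V/def2-TZVP//B3LYP-D3(BJ)/def2-SVP in the gas phase.

One choice remains open, the standard state. For dissolved species, the standard state of a free energy is the reference concentration at which each species is counted. Referred that way, the harmonic treatment comes to a 40.6 kcal/mol barrier above the reactant at its lowest located minimum, in free energy (harmonic, 1 M) at ωB97M-V/def2-TZVP//B3LYP-D3(BJ)/def2-SVP in the gas phase. The treatment of low modes comes to a 40.7 kcal/mol barrier above the reactant at its lowest located minimum, in free energy (low modes after Grimme, 1 M) at ωB97M-V/def2-TZVP//B3LYP-D3(BJ)/def2-SVP in the gas phase.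

Where does the step lead? The path has a reaction energy that comes to 14.2 kcal/mol between the minima at the two ends of the path, in electronic energy at ωB97M-V/def2-TZVP//B3LYP-D3(BJ)/def2-SVP in the gas phase. It also has a reaction energy that comes to 15.9 kcal/mol between the minima at the two ends of the path, in electronic energy at B3LYP-D3(BJ)/def2-SVP in the gas phase.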